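Which bonds have to be made and broken here? Read them off the step as drawn: `CC(=O)[CH:4]=[N+:9]=[N-:5].C[C:6](C1OCCO1)=[CH2:2]>>CC(=O)[C@@H:4]1[N:9]=[N:5][CH2:2][C@:6]1(C)C1OCCO1`. C4-C6 and N5-C2 are the two new bonds, and neither exists on the left-hand side. C4-N9 drops to a single bond, and C6-C2 drops to a single bond as well. As drawn, from left to right, this step is a 1,3-dipolar cycloaddition of a diazo compound to an alkene.

Where does the calculation stand? The saddle point and the minima on both sides were optimised at B3LYP-D3(BJ)/def2-SVP, and every other level you meet today is a single point on those geometries. At the saddle point, the reacting atoms C4, N9, N5, C2 and C6 form a ring of five atoms, and the carbonyl group on C4 is s-trans.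

Two questions are open. How high is the barrier at each level? And how far does each number differ from the one at the level of the geometries?

Now for the energies: energies are given in electronic energy at B3LYP-D3(BJ)/def2-SVP in the gas phase and a barrier is counted from the separated molecules, unless something else is named. What do you get at the level of the geometries? The calculation gives a barrier of 13.5 kcal/mol at B3LYP-D3(BJ)/def2-SVP in the gas phase, in electronic energy, above the separated molecules. For the two sides of the step, you have a reaction energy of -28.9 kcal/mol at B3LYP-D3(BJ)/def2-SVP in the gas phase, in electronic energy, between the separate, relaxed molecules of the two sides.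

Now keep the geometries and change the level. Take M06-2X/6-311+G(d,p) as your first single point. Here you find a barrier of 17.2 kcal/mol at M06-2X/6-311+G(d,p)//B3LYP-D3(BJ)/def2-SVP in the gas phase, in electronic energy, above the separated molecules. The two sides of the step come out at a reaction energy of -33.8 kcal/mol at M06-2X/6-311+G(d,p)//B3LYP-D3(BJ)/def2-SVP in the gas phase, in electronic energy, between the separate, relaxed molecules of the two sides. What is the shift? With B3LYP-D3(BJ)/def2-SVP as the reference, M06-2X/6-311+G(d,p)//B3LYP-D3(BJ)/def2-SVP gives a barrier, counted from the separated molecules, that is 3.7 kcal/mol higher, in electronic energy in the gas phase.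

Next, keep the same functional and take another basis set, which brings you to M06-2X/def2-TZVP. This single point yields a barrier of 20.5 kcal/mol at M06-2X/def2-TZVP//B3LYP-D3(BJ)/def2-SVP in the gas phase, in electronic energy, above the separated molecules. Across the step, you now read a reaction energy of -29.6 kcal/mol at M06-2X/def2-TZVP//B3LYP-D3(BJ)/def2-SVP in the gas phase, in electronic energy, between the separate, relaxed molecules of the two sides. And the shift this time? With B3LYP-D3(BJ)/def2-SVP as the reference, M06-2X/def2-TZVP//B3LYP-D3(BJ)/def2-SVP gives a barrier, counted from the separated molecules, that is 7.0 kcal/mol higher, in electronic energy in the gas phase.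

Then comes another functional, PBE0-D3(BJ)/def2-TZVP. You are looking at a barrier of 16.8 kcal/mol at PBE0-D3(BJ)/def2-TZVP//B3LYP-D3(BJ)/def2-SVP in the gas phase, in electronic energy, above the separated molecules. For the two sides, the calculation has a reaction energy of -31.5 kcal/mol at PBE0-D3(BJ)/def2-TZVP//B3LYP-D3(BJ)/def2-SVP in the gas phase, in electronic energy, between the separate, relaxed molecules of the two sides. And the shift for this one? With B3LYP-D3(BJ)/def2-SVP as the reference, PBE0-D3(BJ)/def2-TZVP//B3LYP-D3(BJ)/def2-SVP gives a barrier, counted from the separated molecules, that is 3.3 kcal/mol higher, in electronic energy in the gas phase.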